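Here is today's problem. Take the rearrangement `Cl[c:6]1[cH:3][cH:11][cH:1][c:4]([O:2][CH2:9][CH:12]=[CH2:8])[cH:5]1>>Cl[C:6]1=[CH:3][CH:11]=[CH:1][C:4](=[O:2])[C@@H:5]1[CH2:8][CH:12]=[CH2:9]`. How high is the barrier of this single step, and where along the path does its transition state lie? The convention for your answer: what follows is electronic energy at M06-2X/def2-TZVP on geometries from B3LYP-D3(BJ)/def2-SVP in the gas phase wherever nothing else is named, with each barrier counted from the minimum at the reactant end of the path.

Now start from the structures. In the reactant, O2 links the ring carbon C4 to the allyl chain C9, C12, C8. In the product, C4 carries a carbonyl oxygen, and the chain hangs from C5, attached through C8. So O2-C9 breaks and C5-C8 forms. Count the atoms involved: O2, C9, C12, C8, C5, C4. You see a ring of six reacting atoms, and the calculation finds it as a chair.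

Do the bonds change in one go or in separate stages? At this level, along the path the bonds change in one stage.

How stretched are the two key bonds at the saddle point? The geometry shows 2.20 Å for C5-C8 and 2.11 Å for O2-C9 at the transition state.

Which of the two has come further? A word on the measures: bond orders are Wiberg bond orders in the IAO basis and charges are IAO charges, at B3LYP-D3(BJ)/def2-SVP. On that scale, O2-C9 has covered 68% of the way to its product bond order at the transition state, while C5-C8 has covered 39% of the way to its product bond order.

So where does the transition state stand overall? The calculation says that on average the two forming and breaking bonds stand at 54% of their change in bond order, and the saddle point is central.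

What does the climb cost? This level of theory gives a 39.8 kcal/mol barrier in electronic energy above the minimum at the reactant end of the path at M06-2X/def2-TZVP//B3LYP-D3(BJ)/def2-SVP in the gas phase.

Answer: a barrier of 39.8 kcal/mol at M06-2X/def2-TZVP//B3LYP-D3(BJ)/def2-SVP; a central transition state.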